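`[CH:8]#[N+:4][NH-:1].COC(=O)[CH:2]=[CH2:3]`

Five reacting atoms, C8, N4, N1, C3 and C2, make up the ring in which the bonds change at the saddle point of the step `[CH:8]#[N+:4][NH-:1].COC(=O)[CH:2]=[CH2:3]>>COC(=O)[C@H:2]1[CH:8]=[N:4][NH:1][CH2:3]1`. The step drawn here, read from left to right, is a 1,3-dipolar cycloaddition of a nitrile imine to an alkene. The nitrile imine `[CH:8]#[N+:4][NH-:1]` is an unbranched chain of three heavy atoms. C8 carries one hydrogen and is triple-bonded to N4; N4 carries a formal positive charge and no hydrogen; N1 carries one hydrogen and a formal negative charge. Hydrogen is the sole substituent on each end of this chain. The alkene `[CH2:3]=[CH:2]C(=O)OC` has its double bond between C2 and C3. C3 is a methylene end with two hydrogens. C2 carries one hydrogen and the ester group, whose carbonyl carbon is bonded directly to C2 and whose single-bonded oxygen carries a methyl group. Of the four reacting end atoms, C2 is therefore the one that bears a substituent other than hydrogen.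

Two bonds form in this step. C8-C2 joins the carbon end of the chain to the alkene carbon that bears the ester group, and N1-C3 joins the nitrogen end of the chain to the methylene end. C8-N4 drops to a double bond, and C2-C3 drops to a single bond. Every atom of both reactants stays in the one product, and no connection drawn in the reactants is cut. N4 and N1 remain joined by a bond drawn single on both sides. The formal charges on N4 and N1 are absent from the product `COC(=O)[C@H:2]1[CH:8]=[N:4][NH:1][CH2:3]1`, which is drawn as a neutral molecule. Its ring has five members, running C2, C8, N4, N1, C3 and back to C2. In this ring C8 keeps its hydrogen and is double-bonded to N4, N1 keeps its hydrogen, and C3 is a methylene group between N1 and C2. The ester group stays on C2 as a substituent of the ring, next to C8 and C3. C2 now has four different neighbours, hydrogen, the ester group, C8 and C3, and it is drawn as a stereocentre with one configuration.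

Counted from the complex of the two partners, the energies are electronic, at B3LYP-D3(BJ)/def2-SVP in the gas phase; how far a bond has come is measured by the share made of its change in Wiberg bond order from end to end of the path. 9.4 kcal/mol up to the saddle point, -52.4 kcal/mol from end to end of the path. The saddle point has C8-C2 at 2.39 Å (bond order 0.22) and N1-C3 at 2.28 Å (bond order 0.28). 25%: so far, on the mean, the two forming bonds have come at the saddle point; over 273 steps of the class, computed alike, the median is 23%, and the middle eight tenths run from 19% to 26%: this step lies at the upper edge of that span, within a point of its end. These steps split at their median reaction energy, -56.0 kcal/mol: the more downhill half has its saddle points at a median of 22%, the other half at 25%: in this class the bonds have come less far at the saddle points of the more downhill steps; this step is of the less downhill half. Three classes, computed alike and ordered by their median reaction energies, each with that median and, behind it, the median of how far the bonds have come at its saddle points: this step's class, 273 steps: -56.0 kcal/mol, 23%; a Wolff rearrangement, 90 steps: -23.2 kcal/mol, 40%; a cheletropic loss of sulfur dioxide from a 3-sulfolene to a diene, 408 steps: +1.1 kcal/mol, 54%. In this step's class the bonds have come within 4 points of the class's median in eight of ten or more of the steps: so much to allow for on a next step of the class; less far the more downhill that next step is. At the more reliable ωB97M-V/def2-TZVP the median reaction energy for the Wolff rearrangement would be about -33 kcal/mol in place of -23.2 kcal/mol. At ωB97M-V/def2-TZVP the median reaction energy for the cheletropic loss of sulfur dioxide from a 3-sulfolene to a diene would be about +14 kcal/mol in place of +1.1 kcal/mol.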